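`C[n:7]1[n:3][n:8][c:5](N)[c:6]1N`

One bond has to go: N7-N3 breaks, and no new bond is made in exchange. The ring of `C[n:7]1[n:3][n:8][c:5](N)[c:6]1N` holds five atoms as drawn, N7, N3, N8, C5 and C6, with a methyl group on N7 and an amino group on each of the two carbons. Cutting N7-N3 opens that ring into the chain `C/[N:7]=[C:6](\N)[C:5](N)=[N+:8]=[N-:3]`.

What becomes of the neighbours of the cut? In the drawn product N7-C6 rises to a double bond, so N7 ends as the nitrogen of a methylimine. C6-C5 drops to a single bond, and C5-N8 rises to a double bond. N8 carries a formal positive charge and N3 a formal negative one, and these two sit at the end of the chain on C5.

What does the saddle point look like? The reacting atoms form a ring of five atoms there. The saddle point and the minima on both sides of it were optimised at B3LYP-D3(BJ)/def2-SVP, and each further level is a single point on those structures.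

How are the energies counted? The convention comes once: barriers are counted from the minimum at the reactant end of the path; unless something else is named they are given in electronic energy, in the gas phase, at B3LYP-D3(BJ)/def2-SVP.

How high is the climb at the level of the optimisation? The answer is a 26.3 kcal/mol barrier in electronic energy above the minimum at the reactant end of the path at B3LYP-D3(BJ)/def2-SVP in the gas phase.

What does the dispersion term do to this number? As the calculation has it, at B3LYP-D3(BJ)/def2-SVP, in electronic energy, the D3(BJ) dispersion term moves the barrier, counted from the minimum at the reactant end of the path, by 0.2 kcal/mol, which counts as about the same.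

How does the barrier move on going to the next level? On the same structures, set against B3LYP-D3(BJ)/def2-SVP, M06-2X/def2-TZVP//B3LYP-D3(BJ)/def2-SVP raises the barrier, counted from the minimum at the reactant end of the path, by 5.2 kcal/mol, both in electronic energy in the gas phase.

And on going to the last of the levels? Here, set against B3LYP-D3(BJ)/def2-SVP, ωB97M-V/def2-TZVP//B3LYP-D3(BJ)/def2-SVP raises the barrier, counted from the minimum at the reactant end of the path, by 5.4 kcal/mol, both in electronic energy in the gas phase.

With the shifts told, where do the barriers themselves stand, level by level? In the same order, keeping the structures of the saddle point and of the minima on both sides as B3LYP-D3(BJ)/def2-SVP gave them, the barrier in electronic energy above the minimum at the reactant end of the path in the gas phase is 26.3 kcal/mol at B3LYP-D3(BJ)/def2-SVP, 26.5 kcal/mol at B3LYP/def2-SVP, 31.5 kcal/mol at M06-2X/def2-TZVP and 31.7 kcal/mol at ωB97M-V/def2-TZVP.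

What does the ring opening cost between its two minima? At the level of the optimisation the computed answer is a reaction energy of 19.8 kcal/mol in electronic energy between the minima at the two ends of the path at B3LYP-D3(BJ)/def2-SVP in the gas phase. Leaving the dispersion term out yields a reaction energy of 19.5 kcal/mol in electronic energy between the minima at the two ends of the path at B3LYP/def2-SVP//B3LYP-D3(BJ)/def2-SVP in the gas phase. The next single point comes to a reaction energy of 21.1 kcal/mol in electronic energy between the minima at the two ends of the path at M06-2X/def2-TZVP//B3LYP-D3(BJ)/def2-SVP in the gas phase. The series closes with a reaction energy of 23.1 kcal/mol in electronic energy between the minima at the two ends of the path at ωB97M-V/def2-TZVP//B3LYP-D3(BJ)/def2-SVP in the gas phase.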